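A: Here is `CCCN(CCC)c1n[c:6]([CH3:5])[c:4](-[c:1]2[cH:2]cc(OC)c[c:7]2OC)[c:8](C)n1`, case A. Start at the far end of a propyl chain and walk inward. Two propyl chains share one nitrogen, and that nitrogen sits on the carbon between the two ring nitrogens of a pyrimidine. Across that ring lies C4, and C4-C1 leads to a benzene ring with methoxy groups at C7 and at the carbon opposite C1.

B: Mine is `C[c:9]1no[c:15]([CH3:11])[c:14]1-[c:13]1[c:10]([O:12]C)cc2cnn(Cc3ccc(F)cc3)c2[cH:16]1`, case B. Start at the fluorine on the outer benzene ring. A methylene carbon links that ring to a nitrogen of an indazole. From that nitrogen, the fused carbon leads to C16, then to C13, and C13-C14 reaches an isoxazole.

A: Both energies and geometries are those of OrbMol v2 (a neural network potential).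

B: What kind of step do the two axes share?

A: In each the step is a biaryl-type turn through the plane.

B: Which groups guard each axis? Of the four atoms beside the axis of case B, C9 bears a methyl group, C15 bears a methyl group, C10 bears a methoxy group and C16 bears a hydrogen.

A: Next to the axis of case A, C8 bears a methyl group, C6 bears a methyl group, C2 bears a hydrogen and C7 bears a methoxy group. The same set of groups stands around both axes. The ring carrying the two methyl groups differs, though: a pyrimidine in case A and an isoxazole in case B. The benzene ring of case B also carries a fused pyrazole ring.

B: Which atoms meet on the way over in case A?

A: At the saddle point C6 of case A faces C2 and C8 faces C7. At the transition state, where C6 of case A meets C2, H5···H2 is down to 2.03 Å. The angle between the two ring planes of case A reads 6° in the transition state, against about 70° in the form it leaves and about 70° in the form it reaches.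

B: In the flat form of case B C10 lines up with C15, and C16 with C9. Where C10 of case B passes C15, O12···H11 closes to 2.40 Å at the saddle. The twist about C13-C14 of case B moves from about 50° through 1° in the transition state to about 55°. From the drawings alone, does the isoxazole, with its methyl groups splayed back from the axis, pay less than the pyrimidine?

A: Values are gas-phase electronic energy, measured from the starting form. The turn meets a barrier of 25.1 kcal/mol for case A, and the computation gives a barrier of 9.0 kcal/mol for case B.

B: A single starting conformer stands behind each barrier. The end minus the start of case A is 0.1 kcal/mol, too little to call one the lower. Counted from the start, the final form of case B is 1.3 kcal/mol higher.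

A: Case B passes over a barrier 16.1 kcal/mol lower than that of case A.

B: What does that gap tell us about the ring?

A: These are different molecules, so a gap in barrier need not come from the axis alone.

B: What stands behind these energies?

A: The potential was built to copy ωB97M-V in def2-TZVPD.

B: And the path over the top?

A: Each molecule has one located transition state here, and others may exist.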